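The forecaster could see the structures, the bonds that change, the level, the medium and what was being asked. It could see none of the calculation's numbers. Put yourself in that seat and read the reaction: `C=[N:2][O:3][C:5](=O)[OH:1]>>O=[C:5]=[O:3].C=[N:2][OH:1]`.

Which atoms are tied to which? C5 carries a doubly bonded oxygen, the hydroxyl oxygen O1 and the oxygen O3, and O3 is bonded to N2. N2 in turn is doubly bonded to a methylene carbon. What has to change? O1-N2 forms, O3-N2 breaks and C5-O1 breaks, while C5-O3 rises to a double bond. That leaves carbon dioxide, `O=[C:5]=[O:3]`, and `C=[N:2][OH:1]`, which now carries O1 as its hydroxyl group. At the transition state the reacting atoms O1, N2, O3 and C5 form a ring of four atoms.

What can you reason from this alone? The forecaster expected that ring to be costly. It reasoned that the angles at the migrating oxygen and at the nitrogen would be forced away from their preferred values. It thought that the overlap for making and breaking bonds at once would be poor. The forecaster argued that the nitrogen-oxygen bond would be weak on the other side of the balance. It reasoned that the carbonate carbon would readily give up a substituent to become carbon dioxide. It expected the new carbon-oxygen double bond to favour the products as well. Two smaller points would count against the reaction. The forecaster reasoned that the imine carbon would offer nitrogen no extra help with a partial positive charge. It thought that the hydroxyl group would make O1 slightly less nucleophilic. The forecaster judged that all this would balance at one figure for the barrier.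

And the look of the transition state? The forecaster reasoned that the ring would have to be paid for at the start, while the push from the products would come late. It expected a central transition state. It expected C5-O1 to be clearly stretched at that point, and it expected O1-N2 to be still long there.

Now to the calculation, and the energies come with a convention: barriers are counted from the minimum at the reactant end of the path; unless something else is named they are given in electronic energy, in the gas phase, at M06-2X/def2-TZVP//B3LYP-D3(BJ)/def2-SVP. How high is the climb? The calculation gives a barrier in electronic energy above the minimum at the reactant end of the path at M06-2X/def2-TZVP//B3LYP-D3(BJ)/def2-SVP in the gas phase that comes to 74.4 kcal/mol. The blind forecast of 44.0 kcal/mol for the barrier in electronic energy above the minimum at the reactant end of the path at M06-2X/def2-TZVP//B3LYP-D3(BJ)/def2-SVP in the gas phase was 30.4 kcal/mol too low.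

What lies at the far end of that climb? There you meet a reaction energy in electronic energy between the minima at the two ends of the path at M06-2X/def2-TZVP//B3LYP-D3(BJ)/def2-SVP in the gas phase that comes to -8.5 kcal/mol. As for the course between the two ends, the path runs in one stage, and the saddle point has a single imaginary frequency of 702i cm-1.

Now open up the ring, beginning at the carbon. The optimised structure has C5-O1 measuring 1.34 Å at the reactant end of the path and C5-O1 measuring 1.51 Å at the transition state. The forecast of 1.85 Å for C5-O1 was 0.34 Å too long.

Move across to the oxygen and the nitrogen that are coming into contact. Here you read O1-N2 measuring 1.97 Å and O1-N2 measuring 1.39 Å at the product end of the path. The blind forecast of 1.95 Å for O1-N2 at the transition state was 0.02 Å too short, which counts as a hit.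

What of the third bond in the ring? The computed path has O3-N2 measuring 1.41 Å at the reactant end of the path and O3-N2 measuring 2.15 Å at the transition state.

Lengths are one view of the saddle point, and the electrons give another: by bond order is meant the Wiberg bond order in the IAO basis, by charge the IAO charge, at B3LYP-D3(BJ)/def2-SVP. Look at the two ends of the nitrogen-oxygen bond that is breaking. The oxygen end shows O3 with a charge of -0.25 e at the reactant end of the path and O3 with a charge of -0.46 e at the transition state. The nitrogen end shows N2 with a charge of -0.07 e at the reactant end of the path and N2 with a charge of 0.04 e at the transition state.

How far has each bond come? Take the three in turn: O1-N2 has covered 40% of the way to its product bond order; O3-N2 has covered 68% of the way to its product bond order; C5-O1 has covered 34% of the way to its product bond order. The carbon dioxide fragment carries a bond order of 1.42 for C5-O3. Over the whole ring, on average the three forming and breaking bonds stand at 47% of their change in bond order, and the calculation reports a synchronicity of 0.78 at the transition state. The blind forecast that the transition state would be central holds: the transition state is central.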